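What must happen to the bonds in `CC(=O)c1ccc([C:3]2=[C:8](C)[CH2:4][N:9]=[N:1][CH2:7]2)cc1>>CC(=O)c1ccc([C:3]([C:8](C)=[CH2:4])=[CH2:7])cc1.[N:9]#[N:1]`, and how high is the barrier of this step? Two bonds have to break, C4-N9 and C7-N1, and no bond has to be made between atoms that are apart in the reactant. Every other change is a change of order between atoms already joined. The reactant `CC(=O)c1ccc([C:3]2=[C:8](C)[CH2:4][N:9]=[N:1][CH2:7]2)cc1` has a six-membered ring of four carbons and two nitrogens. N1 and N9 are joined by a double bond, N1 carries the methylene carbon C7 and N9 carries the methylene carbon C4. The ring closes through C3 and C8, which share the other double bond of the ring. C3 carries the aryl group, a benzene ring with an acetyl group para to C3, and C8 carries a methyl group. The two carbon-nitrogen bonds that break are therefore different as drawn: C4 is attached to the methyl-bearing C8, and C7 to the aryl-bearing C3. The electron count balances: three pairs leave C4-N9, C7-N1 and the double bond C8-C3, and three pairs appear in C4-C8, C3-C7 and N1-N9. C4-C8 and C3-C7 each rise to a double bond, C8-C3 drops to a single bond, and N1-N9 rises to a triple bond. N1 and N9 leave the ring as dinitrogen `N#N`. The four carbons stay in one chain, C4, C8, C3, C7, and open out into the diene `[CH2:4]=[C:8](C)[C:3](=[CH2:7])c1ccc(C(C)=O)cc1`, with C4 and C7 as its methylene ends. The methyl group stays on C8 and the aryl group stays on C3. No bond of the aryl ring or the acetyl group changes. One molecule goes in and two come out.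

No structure was relaxed in a solvent: each number there rests on single points at the gas-phase geometries and is set against the gas phase; energies are electronic, at B3LYP-D3(BJ)/def2-SVP, the barrier counted from the minimum at the reactant end of the path; 0.5 kcal/mol or less counts as about the same. The calculation gives the step a barrier of 11.6 kcal/mol in the gas phase. The conductor-like model raises the barrier by 2.1 kcal/mol in acetonitrile and raises it by 1.2 kcal/mol in toluene. SMD raises the barrier by 3.1 kcal/mol in acetonitrile and raises it by 1.8 kcal/mol in toluene. For acetonitrile SMD leaves the barrier 1.0 kcal/mol above the conductor-like model's, the larger of the two gaps between the models. By charge is meant the IAO charge. The labelled atoms are the ring atoms C3, C4, C7, C8, N1 and N9 as drawn: C4-N9 and C7-N1 break, C4-C8 and C3-C7 rise to double bonds, N1-N9 rises to a triple bond and C8-C3 drops to a single bond. Signs aside, the labelled atoms bear about as much charge at the transition state as at the reactant end of the path. Take 100 steps computed alike whose labelled atoms bear about as much charge, signs aside, at the transition state: acetonitrile in the conductor-like model lowers the barrier in 46 of them, leaves it about the same in 36 and raises it in 18; this step is among the 18 with the higher barrier; in SMD acetonitrile raises this step's barrier.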